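In `C[O:7][CH2:5]C.C=[C:3]=[CH:4]N>>C=[C:3]([CH:4](N)[O:7]C)[CH2:5]C`, ethyl methyl ether meets an aminoallene. In the ether, O7 carries a methyl group and is bonded to C5, the methylene carbon of the ethyl group; C5 bears two hydrogens and a second methyl group. In the allene, two double bonds share the central carbon C3, which bears no hydrogen: one runs to a terminal methylene group, the other to C4, and C4 carries an amino group and one hydrogen. A carbon-carbon bond forms, a carbon-oxygen bond forms, a carbon-oxygen bond breaks and a carbon-carbon double bond becomes a single bond: this pattern the step shares with the other members of its class, steps that start from two molecules, all from a public data set, all recomputed alike. Membership goes by the changing bonds and by which of them share an atom, not by what else the molecules bear; the largest member has 10 non-hydrogen atoms. In the ether, C5-O7 breaks. Two bonds form: C5-C3 joins the methylene carbon of the ethyl group to the central allene carbon, and O7-C4 joins the ether oxygen to the carbon that bears the amino group. C4-C3 drops to a single bond. The two ends of the broken bond thus land on neighbouring carbons of the allene. At the saddle point the reacting atoms C3, C4, O7 and C5 form a ring of four atoms. New in the product, C3 bears an ethyl group, and C4 bears a methoxy group beside its amino group and hydrogen. On geometries from B3LYP-D3(BJ)/def2-SVP throughout: electronic energies in the gas phase, with barriers from the separated molecules. From B3LYP-D3(BJ)/def2-SVP to ωB97M-V/def2-TZVP this step's barrier goes from 71.3 kcal/mol to 78.7 kcal/mol: by +7.4 kcal/mol. The 179 steps of its class computed alike show +5.3 kcal/mol in the median for that change, eight of ten between +2.7 kcal/mol and +9.2 kcal/mol: this step lies inside that span. For a next step of this class computed alike, add the class's median to its barrier at B3LYP-D3(BJ)/def2-SVP and allow 3.9 kcal/mol either way for the barrier at ωB97M-V/def2-TZVP: the sum lay that near in eight of ten or more of the steps counted. With nothing added this step's barriers at B3LYP-D3(BJ)/def2-SVP and at ωB97M-V/def2-TZVP lie 7.4 kcal/mol apart; with the median added the sum reads 76.6 kcal/mol and misses by 2.1 kcal/mol: within the allowance. The 179 steps counted include this step.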